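`C[CH2:8][OH:6].Fc1ccc([C:3](C2CC2)=[O:9])cc1>>C[CH:8]=[O:6].Fc1ccc([C@@H:3](C2CC2)[OH:9])cc1`

`C[CH2:8][OH:6].Clc1ccccc1[C:3](C1CC1)=[O:9]>>C[CH:8]=[O:6].Clc1ccccc1[C@@H:3](C1CC1)[OH:9]`

Each of the two reactions drawn here, read from left to right, is an uncatalysed transfer of two hydrogens from an alcohol to a carbonyl group.

The alcohol is the same in the 4-fluorophenyl member and the 2-chlorophenyl member: it is ethanol, whose carbon C8 bears a methyl group, the hydrogen H8 and the oxygen O6, and O6 in turn bears the hydrogen H6. The ketone in each member has its carbonyl carbon C3 double-bonded to the oxygen O9, and C3 also carries a cyclopropyl group and a substituted phenyl ring. The changes in bonding are shared by both members. Two bonds form, H8-C3 and H6-O9, and two break, H8-C8 and O6-H6. The C8-O6 bond rises to a double bond, and the C3-O9 bond drops to a single bond.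

The one group that differs is the aryl group on C3, so the change sits on a group attached directly to an atom that gains a bond. In the 4-fluorophenyl member, fluorine stands on the ring carbon opposite the one bonded to C3. In the 2-chlorophenyl member, chlorine stands on a ring carbon next to the one bonded to C3. Neither halogen is on a reacting atom. Each member gives acetaldehyde and a secondary alcohol, in which C3 bears the former H8, the hydroxyl group O9-H6, the cyclopropyl group and that member's aryl group.

No lower barrier is named where the two lie within 1.0 kcal/mol; all barriers here are electronic energies from one level, B3LYP-D3(BJ)/def2-SVP; one set of geometries, from the gas phase, serves both media; either member's barrier starts from the separated molecules.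

For the 4-fluorophenyl member the barrier in the gas phase is 22.4 kcal/mol, for the 2-chlorophenyl member it is 17.8 kcal/mol: the 2-chlorophenyl member has the lower barrier, by 4.6 kcal/mol.

The barriers in a conductor-like polarizable continuum model of acetonitrile are 24.9 kcal/mol for the 4-fluorophenyl member and 21.1 kcal/mol for the 2-chlorophenyl member: the 2-chlorophenyl member has the lower barrier, by 3.8 kcal/mol.

Set against the gas phase, the conductor-like model of acetonitrile moves the 4-fluorophenyl member's barrier by +2.5 kcal/mol and the 2-chlorophenyl member's by +3.3 kcal/mol; the gap, the 2-chlorophenyl member's barrier less the 4-fluorophenyl member's, goes from -4.6 kcal/mol to -3.8 kcal/mol: a move of 0.8 kcal/mol.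

Taking the counted pairs of the class together, 271 pairs of 267 reactions, a single barrier moves by a median of 2.4 kcal/mol, the gap of a pair by a median of 0.4 kcal/mol, signs left aside; eight of ten gaps stay within 0.9 kcal/mol; the order that is called in the gas phase, in 163 pairs, stands in the conductor-like model of acetonitrile in 133, is turned round in none and is too close to call in 30; this pair is one of those counted.

As for a further pair of this class, the gap in the gas phase carries over to the conductor-like model of acetonitrile as it is, within 0.9 kcal/mol in eight cases of ten; the barriers themselves move at least twice as far: 2.4 kcal/mol in the median against 0.4 kcal/mol; the 0.9 kcal/mol comes from the spread of the gaps' moves and says nothing of the error of the continuum model.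

This pair's own move of the gap, 0.8 kcal/mol, lies within the 0.9 kcal/mol that covers eight cases of ten; the 2-chlorophenyl member has the lower barrier in the gas phase and in the conductor-like model of acetonitrile alike: the order holds.

How often such an estimate holds was counted on some computed cases of the class; for further cases it may hold less often.

With the geometries unchanged, a better level, ωB97M-V/def2-TZVP, gives gas-phase barriers of 30.8 kcal/mol for the 4-fluorophenyl member and 27.3 kcal/mol for the 2-chlorophenyl member.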